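Which bonds have to be made and broken, named by atom label, in `COC[C:8]([N-:5][N+:6]#[C:4]C)=[O:1]>>COC[c:8]1[n:5][n:6][c:4](C)[o:1]1`? The step drawn here, read from left to right, is a ring closure of an N-acyl nitrile imine to a 1,3,4-oxadiazole. The left side is an open chain with formal charges: C4 carries a methyl group and a triple bond to N6, which bears the positive charge; N6 is bonded to N5, which bears the negative charge; N5 is bonded to the carbonyl carbon C8, whose oxygen is O1 and whose remaining substituent is a methoxymethyl group. The one new bond is C4-O1, and it closes a five-membered ring on the right side, a neutral molecule with both formal charges gone. No bond is lost outright: no two atoms bonded on the left stand apart on the right. As drawn on the right, with alternating bonds, C4-N6 drops to a double bond, C8-O1 drops to a single bond, and N5-C8 rises to a double bond. Reaction energies are differences between the reactant and the product, each at its lowest located minimum; only the level of the energy changes: the geometries are those of B3LYP-D3(BJ)/def2-SVP; electronic energies in the gas phase are used throughout. At B3LYP/def2-SVP this step's reaction energy is -30.8 kcal/mol; at B3LYP-D3(BJ)/def2-SVP it is -31.5 kcal/mol; that is a shift of -0.7 kcal/mol. Among the 134 steps counted for this class, the same change of level shifts the reaction energy by -0.9 kcal/mol in the median, by -1.0 kcal/mol to -0.5 kcal/mol in eight of ten; this step is among those counted and lies inside that span. With a further step of this class in hand, take 0.9 kcal/mol off its reaction energy at B3LYP/def2-SVP to estimate the one at B3LYP-D3(BJ)/def2-SVP, with a margin of 0.4 kcal/mol, as far as that span reaches from the median; that margin is on the change of level alone. Applied to this step, the rule turns -30.8 kcal/mol into -31.7 kcal/mol (less 0.9 kcal/mol); the value computed at B3LYP-D3(BJ)/def2-SVP is -31.5 kcal/mol; 0.2 kcal/mol apart, inside the margin. With the geometries unchanged, a better level, ωB97M-V/def2-TZVP, gives this step a reaction energy of -40.4 kcal/mol.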